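`C[C:2](=O)[N+:8](C)([O-:4])[CH:7](C)C`

Take the bonds that have to be made and broken, C7-O4 and C7-N8, and read them off the reaction as drawn: `C[C:2](=O)[N+:8](C)([O-:4])[CH:7](C)C>>C[C:2](=O)[N:8](C)[O:4][CH:7](C)C`. A carbon-oxygen bond forms and a carbon-nitrogen bond breaks: this pattern the step shares with the other members of its class, steps that start from one molecule, all from a public data set, all recomputed alike. For the class it counts which bonds change and which of them share an atom, nothing else in the molecule; no member has more than 10 non-hydrogen atoms.

What are you looking at on the left? It is one neutral molecule with a pair of formal charges: N8 carries a formal plus charge, and O4, bonded to nothing but N8, carries a formal minus charge. Count the neighbours of N8 and you get four: O4, a methyl group, C2 and C7. What is C2? It is the carbonyl carbon of an acetyl group, joined to N8 by a single bond as drawn. And C7? It is the central carbon of an isopropyl group, bearing two methyl groups and one hydrogen, and N8 is its only neighbour that is not carbon or hydrogen. Now look at where the two changing bonds meet. C7 is the atom common to both, and its two partners, N8 and O4, are bonded to each other in the reactant. Where does the isopropyl group end up? On O4. In the product, C7-O4 is the new bond, O4 links C7 to N8 and bears no formal charge, and N8 has three neighbours and no formal charge either.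

Electronic energies in the gas phase, barriers from the minimum at the reactant end of the path; both levels on geometries from B3LYP-D3(BJ)/def2-SVP. This step's barrier is 46.7 kcal/mol at B3LYP/def2-SVP and 47.9 kcal/mol at B3LYP-D3(BJ)/def2-SVP: it moves by +1.2 kcal/mol. In its class, 145 steps computed alike, the same change comes to +0.8 kcal/mol in the median and to between +0.2 kcal/mol and +1.2 kcal/mol in eight of ten: this step lies at the upper edge of that span. What carries over to a next step computed alike is the barrier at B3LYP/def2-SVP plus the class's median, with an allowance of 0.6 kcal/mol, as an estimate of the barrier at B3LYP-D3(BJ)/def2-SVP: eight of ten or more of the counted steps lay inside. For this step the sum of 46.7 kcal/mol and the median is 47.5 kcal/mol; the barrier at B3LYP-D3(BJ)/def2-SVP is 47.9 kcal/mol, 0.4 kcal/mol away, within the allowance; without the median the distance is 1.2 kcal/mol. This step is itself among the 145 steps counted.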